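Student: How far does the barrier of this step shift between two kinds of calculation on the same geometries, and what allowance do I make for the next step of its kind?

Tutor: Begin with the groups in the drawing: `C[CH2:9][C@H:3](C)[C@@:2](C)(O)[O:5]O>>C[CH2:9][C@@:2](C)(O)[C@H:3](C)[O:5]O`. A class here gathers steps in which the same bonds change; in this step a carbon-carbon bond forms, a carbon-oxygen bond forms, a carbon-carbon bond breaks and a carbon-oxygen bond breaks; its fellow members are steps that start from one molecule, from two public data sets, recomputed here. The sorting looks at the changing bonds and at which of them share an atom, at nothing beyond in the molecule; the members hold up to 10 non-hydrogen atoms.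

The reactant is a single open-chain molecule, and its two reacting carbons, C2 and C3, are neighbours joined by a single bond. C2 bears a methyl group, a hydroxyl group and O5, the inner oxygen of a hydroperoxy group, whose outer oxygen carries a hydrogen. C3 bears a hydrogen, a methyl group and the methylene carbon C9, and C9 in turn carries a methyl group, which makes it part of an ethyl group. Both C2 and C3 are drawn with a defined configuration. Two bonds break, C3-C9 and C2-O5. Two bonds form, C2-C9 and C3-O5. At the saddle point the reacting atoms C2, C3, C9 and O5 form a ring of four atoms. In the product `C[CH2:9][C@@:2](C)(O)[C@H:3](C)[O:5]O`, the new bonds place the ethyl group on C2 and the hydroperoxy group on C3.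

The geometries come from B3LYP-D3(BJ)/def2-SVP; the barriers, electronic energies in the gas phase, count from the minimum at the reactant end of the path. 81.4 kcal/mol at B3LYP-D3(BJ)/def2-SVP, 86.0 kcal/mol at ωB97M-V/def2-TZVP: this step's barrier moves by +4.6 kcal/mol between the two. Over 95 steps of the class, computed alike, that change has a median of +4.9 kcal/mol; its middle eight tenths run from +1.5 kcal/mol to +8.1 kcal/mol: this step lies inside that span. For a next step computed alike expect the barrier at ωB97M-V/def2-TZVP within 3.4 kcal/mol of its barrier at B3LYP-D3(BJ)/def2-SVP plus the class's median: it held in eight of ten or more of these steps. If nothing is added, this step's barrier at B3LYP-D3(BJ)/def2-SVP is 4.6 kcal/mol off the one at ωB97M-V/def2-TZVP; adding the median gives 86.3 kcal/mol and leaves 0.3 kcal/mol: within the allowance. The 95 steps counted include this step.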